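The groups at the reacting atoms can be read straight off `O=c1o[cH:5][cH:6][cH:7][c:2]1C(F)(F)F.CC(C)(C)[C:1]#[CH:3]>>CC(C)(C)[C:1]1=[CH:3][C@H:5]2OC(=O)[C@:2]1(C(F)(F)F)[CH:7]=[CH:6]2`. The step drawn here, read from left to right, is a Diels-Alder reaction of a 2-pyrone with an alkyne. On the left stand the pyrone, a six-membered lactone ring, and tert-butylacetylene, an alkyne with a hydrogen on one end. In the pyrone, C2 carries the trifluoromethyl group and stands next to the carbonyl carbon of the lactone. C5, at the other end of the reacting stretch, carries a hydrogen and is bonded to the ring oxygen. C6 and C7 lie between these two atoms, each with its own hydrogen. In the alkyne, C1 carries the tert-butyl group and C3 carries a hydrogen. On the right stands one molecule, a bridged bicyclic lactone. Two bonds form: C2-C1 joins the carbon with the trifluoromethyl group to the carbon with the tert-butyl group, and C5-C3 joins the ring carbon on oxygen to the hydrogen-bearing end of the alkyne. No bond breaks in the drawing, but the double bonds stand in new places. C2-C7 drops to a single bond, and C6-C5 drops to a single bond. C7-C6 rises to a double bond. C1-C3, a triple bond in the alkyne, is a double bond in the product. C2 and C5 are the bridgeheads of the product, linked by three bridges of two atoms each. The product is drawn with a defined configuration at both bridgeheads. A single level serves throughout, B3LYP-D3(BJ)/def2-SVP in the gas phase, for geometries and harmonic frequencies too; in this class two molecules become one; each reaction energy is the difference between the separate, relaxed molecules of the two sides: what the product side has, less what the reactant side has. A correction of +4.4 kcal/mol leads from this step's reaction energy of -31.2 kcal/mol in electronic energy to -26.8 kcal/mol with zero-point energy. The correction is a change in zero-point energy, the energy that every vibration keeps even at absolute zero: two molecules end as one, so free motion has turned into further vibrations, and the product side holds more zero-point energy. Across all classes, over 22,029 computed steps in which two molecules become one (none larger than 28 non-hydrogen atoms), around a median of +4.5 kcal/mol, four in five of the corrections lie from +3.4 kcal/mol to +5.6 kcal/mol; without a class to go by, the estimate is the electronic reaction energy plus 4.5 kcal/mol, give or take 1.1 kcal/mol. That count is mostly of cycloadditions, though, and a whole class of any kind can lie outside its margin. In this class by itself 389 steps are counted: a median correction of +4.1 kcal/mol, with four in five from +3.7 kcal/mol to +4.6 kcal/mol; the step told here stands inside that range. For a further step of the class: add 4.1 kcal/mol to its electronic reaction energy to obtain the one with zero-point energy; margin 0.5 kcal/mol (how far that range reaches from its median); the two margins come from how far the corrections scatter; the error of the level itself is in neither. This step by the coarser rule: -26.7 kcal/mol, against -26.8 kcal/mol from the calculation, a gap of 0.1 kcal/mol, inside that rule's margin of 1.1 kcal/mol. The class's rule on this step: -31.2 kcal/mol plus 4.1 kcal/mol gives -27.1 kcal/mol, 0.3 kcal/mol from the computed -26.8 kcal/mol, inside the class's margin of 0.5 kcal/mol; on this step the rule by the count of molecules is the closer of the two.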